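The ring of atoms in which the bonds change, in the step `COC(=O)[N-:6]/[N+:1](C)=[N:3]/C.N#CC[CH:4]=[CH2:7]>>COC(=O)[N:6]1[N:1](C)[N:3](C)[C@@H:4](CC#N)[CH2:7]1`, has five members at the transition state: N6, N1, N3, C4 and C7. This transition state is the exo one. Three of the five atoms form the nitrogen chain of `C/N=[N+](\C)[N-]C(=O)OC`, and the other two are the alkene carbons of `C=CCC#N`.

Take the nitrogen chain as drawn. N6 carries the methoxycarbonyl group and a formal negative charge. N1, the middle atom, carries a methyl group and a formal positive charge. N3 carries a methyl group and is joined to N1 by a double bond. N6 and N3 are therefore the two ends of the chain, and these are the atoms that reach the alkene. In the alkene, C7 is a methylene end, while C4 bears one hydrogen and the cyanomethyl group.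

Which nitrogen meets which carbon? The product gives the connection: N3 is bonded to C4, the carbon with the cyanomethyl group, and N6 is bonded to the methylene end C7. Two bonds form, N3-C4 and N6-C7, so the open chain and the alkene become one cycle.

The product `COC(=O)[N:6]1[CH2:7][C@H:4](CC#N)[N:3](C)[N:1]1C` is a saturated ring of five atoms, with three nitrogens in a row and two carbons. Neither formal charge remains in it: N6, N1 and N3 are all neutral as drawn. C4 is now a stereocentre, drawn with one defined configuration. The methoxycarbonyl group, the cyano group and the two methyl groups on nitrogen come through the step as they went in.

How high is the barrier to this ring closure?

Energies are electronic, at B3LYP-D3(BJ)/def2-SVP; the barrier is counted from the complex of the two partners; each number in a solvent rests on single points at the gas-phase geometries and is set against the gas phase; 0.5 kcal/mol or less counts as about the same. For the step as drawn, the calculation finds a barrier of 13.1 kcal/mol in the gas phase. In acetonitrile the conductor-like model raises the barrier by 0.6 kcal/mol and SMD raises it by 0.6 kcal/mol. In toluene the conductor-like model raises the barrier by 0.3 kcal/mol and SMD leaves it unchanged to the tenth of a kcal/mol: both count as about the same as in the gas phase. In the conductor-like model the barrier comes out about the same in acetonitrile and in toluene: 0.3 kcal/mol apart. Charges are IAO charges. The labelled atoms are N6, N1 and N3 of the nitrogen chain and C4 and C7 of the alkene; at them N3-C4 and N6-C7 form as new bonds, N3-N1 drops to a single bond and C4-C7 drops to a single bond. At the transition state the labelled atoms bear 0.31 e less charge, signs aside, than at the reactant end of the path. Of every 100 steps computed alike whose labelled atoms bear over 0.10 e less charge, signs aside, at the transition state, acetonitrile in the conductor-like model lowers the barrier in 31, leaves it about the same in 35 and raises it in 34: this step is one of the 34 with the higher barrier; in SMD acetonitrile raises this step's barrier.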